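How high is the barrier of this step, and what does "the barrier" mean when several numbers can be quoted for it?

Start with the drawing: `COC[N:9]=[N+:2]=[N-:6].Clc1ccc([C:4]#[CH:5])cc1>>COC[n:9]1[n:2][n:6][cH:5][c:4]1-c1ccc(Cl)cc1`. N9 of the azide carries the methoxymethyl group, and N6 is the free end of the azide. C4 of the alkyne carries the aryl ring with its chlorine, and C5 carries a hydrogen. N9-C4 and N6-C5 are the two new bonds, and they close a ring of five atoms: N9, N2, N6, C5 and C4. The methoxymethyl group and the aryl ring end up on neighbouring ring atoms.

As drawn, from left to right, this step is a 1,3-dipolar cycloaddition of an azide to an alkyne.

The forecaster reasoned that the azide and the alkyne would both have to distort away from linear. It thought that a neutral alkyne would pay heavily for that distortion. The forecaster expected the neighbouring substituents to raise the barrier somewhat further. The forecaster reasoned that trading two pi bonds for two sigma bonds should make the reaction energy strongly negative. It expected the contact between the methoxymethyl group and the aryl ring to moderate that slightly.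

Unless something else is named, an energy here is an electronic energy at ωB97M-V/def2-TZVP on geometries from B3LYP-D3(BJ)/def2-SVP in the gas phase and a barrier is counted from the separated molecules. In the calculation the step has a 17.9 kcal/mol barrier at ωB97M-V/def2-TZVP//B3LYP-D3(BJ)/def2-SVP in the gas phase, in electronic energy, above the separated molecules. The blind forecast of 27.0 kcal/mol for the barrier in electronic energy above the separated molecules at ωB97M-V/def2-TZVP//B3LYP-D3(BJ)/def2-SVP in the gas phase was 9.1 kcal/mol too high.

The same saddle point can be described in other kinds of energy. With zero-point energy included, the step carries an 18.5 kcal/mol barrier at ωB97M-V/def2-TZVP//B3LYP-D3(BJ)/def2-SVP in the gas phase, in electronic energy with zero-point energy, above the separated molecules. Enthalpy brings an 18.2 kcal/mol barrier at ωB97M-V/def2-TZVP//B3LYP-D3(BJ)/def2-SVP in the gas phase, in enthalpy, above the separated molecules. The next kind is free energy, with a 30.9 kcal/mol barrier at ωB97M-V/def2-TZVP//B3LYP-D3(BJ)/def2-SVP in the gas phase, in free energy (harmonic, 1 atm), above the separated molecules. The treatment of the low modes gives a 31.9 kcal/mol barrier at ωB97M-V/def2-TZVP//B3LYP-D3(BJ)/def2-SVP in the gas phase, in free energy (low modes after Grimme, 1 atm), above the separated molecules.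

The standard state of a free energy is the reference at which each species is counted, and for dissolved species that reference is a concentration of unit molarity. On that standard state the harmonic treatment gives a 29.0 kcal/mol barrier at ωB97M-V/def2-TZVP//B3LYP-D3(BJ)/def2-SVP in the gas phase, in free energy (harmonic, 1 M), above the separated molecules. The low-mode treatment comes to a 30.0 kcal/mol barrier at ωB97M-V/def2-TZVP//B3LYP-D3(BJ)/def2-SVP in the gas phase, in free energy (low modes after Grimme, 1 M), above the separated molecules.

Every count so far began at the separated molecules. The two partners also form a complex, and that minimum is a second place to start. From the complex the calculation has a 22.9 kcal/mol barrier at ωB97M-V/def2-TZVP//B3LYP-D3(BJ)/def2-SVP in the gas phase, in electronic energy, above the complex of the two partners. In free energy the same start gives a 24.3 kcal/mol barrier at ωB97M-V/def2-TZVP//B3LYP-D3(BJ)/def2-SVP in the gas phase, in free energy (low modes after Grimme, 1 M), above the complex of the two partners.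

The gap between the two zeros can also be read at the geometry level. Counted from the complex of the two partners the barrier in electronic energy at B3LYP-D3(BJ)/def2-SVP in the gas phase is 6.7 kcal/mol higher than counted from the separated molecules. The depth of the complex is no sharp number here: in a double-zeta basis close partners borrow each other's basis functions, and that lowers both the complex and the transition state by a few kcal/mol against the separated molecules.

Now to where the step leads. The path ends with a -66.5 kcal/mol reaction energy at ωB97M-V/def2-TZVP//B3LYP-D3(BJ)/def2-SVP in the gas phase, in electronic energy, between the minima at the two ends of the path. Beside it stands a -64.4 kcal/mol reaction energy at B3LYP-D3(BJ)/def2-SVP in the gas phase, in electronic energy, between the minima at the two ends of the path. The two sides have a -74.7 kcal/mol reaction energy at ωB97M-V/def2-TZVP//B3LYP-D3(BJ)/def2-SVP in the gas phase, in electronic energy, between the separate, relaxed molecules of the two sides. The blind forecast of -60.0 kcal/mol for the reaction energy in electronic energy between the separate, relaxed molecules of the two sides at ωB97M-V/def2-TZVP//B3LYP-D3(BJ)/def2-SVP in the gas phase was 14.7 kcal/mol too high.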